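`[NH:4]=[NH:3].CC(=O)N(C)C[C:9]#[CH:7]`

Note to self, start with what sits where on the alkyne. C7, the end carbon of the triple bond, carries one hydrogen and is otherwise bonded to C9. C9, the inner carbon of the triple bond, carries a methylene group, and that methylene is bonded to an amide nitrogen. The amide nitrogen also carries a methyl group and an acetyl group. So the whole amide stands one methylene away from the triple bond, and the substituent is on C9 alone.

The alkyne is `C#CCN(C)C(C)=O`, or with labels on the reacting atoms `CC(=O)N(C)C[C:9]#[CH:7]`. Its partner is diimide, `N=N`, labelled `[NH:4]=[NH:3]`: N4 and N3 joined by a double bond, with H4 on N4 and H3 on N3. Diimide has no carbon in it, and those two hydrogens are its only substituents.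

The whole step as drawn: `[NH:4]=[NH:3].CC(=O)N(C)C[C:9]#[CH:7]>>CC(=O)N(C)C[CH:9]=[CH2:7].[N:4]#[N:3]`. Both hydrogens go over to the alkyne carbons in this one step. H4 leaves N4 for C7, so H4-N4 breaks and H4-C7 forms. H3 leaves N3 for C9, so N3-H3 breaks and H3-C9 forms. As drawn, C7-C9 goes from a triple bond to a double bond, and N4-N3 goes from a double bond to a triple bond.

The products are `C=CCN(C)C(C)=O`, labelled `CC(=O)N(C)C[CH:9]=[CH2:7]`, and dinitrogen, `N#N`, labelled `[N:4]#[N:3]`. In the alkene, C7 is a methylene end holding its original hydrogen plus the former H4. C9 holds the former H3 and keeps the same methylene group, which is still bonded to the amide nitrogen. The methyl and acetyl groups stay on that nitrogen, so the amide comes through intact and now stands one methylene away from a double bond.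

43 reactions that we have computed ourselves make up a card of this reaction's class: each, as drawn, a diimide reduction of an alkyne, each with a path that joins its two ends; all of them pair diimide in its cis form with ethyne or another terminal alkyne. A barrier counts from the separated molecules; all energies are electronic, at ωB97M-V/def2-TZVP//B3LYP-D3(BJ)/def2-SVP in the gas phase. The card's barriers have a median of 3.4 kcal/mol; eight of ten lie between 2.1 kcal/mol and 3.9 kcal/mol. With each member left out in turn, the median of the others misses its barrier by 0.6 kcal/mol on the mean and comes within two kcal/mol for 95% of them. This reaction's own estimate, made without it, is 3.4 kcal/mol. The calculation gives a barrier of 2.4 kcal/mol. Among the card's barriers this one lies inside the span that holds eight of ten. The estimate is 1.0 kcal/mol too high; this miss is about as large as the card's mean error, 0.6 kcal/mol. At the saddle point, for H4-C7 the card's middle eight tenths run from 1.67 Å to 1.75 Å, the card's estimate is 1.72 Å, the calculated length 1.75 Å; for H3-C9 the card's middle eight tenths run from 1.72 Å to 1.78 Å, the card's estimate is 1.75 Å, the calculated length 1.76 Å; for H4-N4 the card's middle eight tenths run from 1.11 Å to 1.13 Å, the card's estimate is 1.11 Å, the calculated length 1.11 Å; for N3-H3 the card's middle eight tenths run from 1.10 Å to 1.11 Å, the card's estimate is 1.11 Å, the calculated length 1.11 Å. Judged by how far the bond changes have come, the transition state is early.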